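Take the reaction as drawn: `COC[C:7]#[N+:3][N-:9][C:6](OC)=[CH2:1]>>COC[C:7]1=[N:3][N:9]=[C:6](OC)[CH2:1]1`. What sits on the reacting atoms? At one end of the chain stands C7, which carries a methoxymethyl group and is triply bonded to N3. N3 bears the formal plus charge, and its neighbour N9 bears the formal minus charge. N9 is joined to C6, and C6 carries a methoxy group and a double bond to C1, a methylene end. As drawn, from left to right, this step is a 1,5-electrocyclisation of an N-vinyl nitrile imine. Which bonds have to change? C7-C1 forms. C6-C1 drops to a single bond and N9-C6 rises to a double bond. C7-N3 is drawn triple on the left and double on the right. The product has a five-membered ring of C7, N3, N9, C6 and C1, and both formal charges are gone.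

The saddle point and the minima on both sides were optimised at B3LYP-D3(BJ)/def2-SVP, and every other level you meet here is a single point on those geometries. How high is the barrier to this ring closure? And how far does that number differ from level to level? The level is B3LYP-D3(BJ)/def2-SVP in the gas phase, the energies are given in electronic energy and a barrier is counted from the reactant at its lowest located minimum, unless something else is named. For the ring closure, the calculation gives a 15.5 kcal/mol barrier in electronic energy above the reactant at its lowest located minimum at B3LYP-D3(BJ)/def2-SVP in the gas phase. The step as a whole comes out with a -42.4 kcal/mol reaction energy in electronic energy between the reactant and the product, each at its lowest located minimum at B3LYP-D3(BJ)/def2-SVP in the gas phase.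

What do you find at B3LYP/def2-SVP, which keeps the basis set of the optimisation? Its single points give a 16.7 kcal/mol barrier in electronic energy above the reactant at its lowest located minimum at B3LYP/def2-SVP//B3LYP-D3(BJ)/def2-SVP in the gas phase. For the whole step they give a -41.6 kcal/mol reaction energy in electronic energy between the reactant and the product, each at its lowest located minimum at B3LYP/def2-SVP//B3LYP-D3(BJ)/def2-SVP in the gas phase. Set against B3LYP-D3(BJ)/def2-SVP, B3LYP/def2-SVP//B3LYP-D3(BJ)/def2-SVP raises the barrier, counted from the reactant at its lowest located minimum, by 1.2 kcal/mol; both barriers are in electronic energy in the gas phase.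

Now change the basis set: what about B3LYP/6-31G(d)? Here the ring closure meets a 15.0 kcal/mol barrier in electronic energy above the reactant at its lowest located minimum at B3LYP/6-31G(d)//B3LYP-D3(BJ)/def2-SVP in the gas phase. The step comes with a -46.0 kcal/mol reaction energy in electronic energy between the reactant and the product, each at its lowest located minimum at B3LYP/6-31G(d)//B3LYP-D3(BJ)/def2-SVP in the gas phase. Set against B3LYP-D3(BJ)/def2-SVP, B3LYP/6-31G(d)//B3LYP-D3(BJ)/def2-SVP moves the barrier, counted from the reactant at its lowest located minimum, by 0.5 kcal/mol: the two values count as about the same; both barriers are in electronic energy in the gas phase.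

Turn next to M06-2X/6-31G(d). You find a 15.4 kcal/mol barrier in electronic energy above the reactant at its lowest located minimum at M06-2X/6-31G(d)//B3LYP-D3(BJ)/def2-SVP in the gas phase. Beside it stands a -52.5 kcal/mol reaction energy in electronic energy between the reactant and the product, each at its lowest located minimum at M06-2X/6-31G(d)//B3LYP-D3(BJ)/def2-SVP in the gas phase. Set against B3LYP-D3(BJ)/def2-SVP, M06-2X/6-31G(d)//B3LYP-D3(BJ)/def2-SVP moves the barrier, counted from the reactant at its lowest located minimum, by 0.1 kcal/mol: the two values count as about the same; both barriers are in electronic energy in the gas phase.

And the last one, M06-2X/6-311+G(d,p)? The ring closure now has a 15.6 kcal/mol barrier in electronic energy above the reactant at its lowest located minimum at M06-2X/6-311+G(d,p)//B3LYP-D3(BJ)/def2-SVP in the gas phase. The step has a -51.0 kcal/mol reaction energy in electronic energy between the reactant and the product, each at its lowest located minimum at M06-2X/6-311+G(d,p)//B3LYP-D3(BJ)/def2-SVP in the gas phase. Set against B3LYP-D3(BJ)/def2-SVP, M06-2X/6-311+G(d,p)//B3LYP-D3(BJ)/def2-SVP moves the barrier, counted from the reactant at its lowest located minimum, by 0.1 kcal/mol: the two values count as about the same; both barriers are in electronic energy in the gas phase.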